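`n1(c(=[O:8])c(c(cc1)C(F)(F)F)Oc1cc(Cl)cc(C#N)c1)[CH2:5][C:3](=[O:4])[NH:1][c:2]1ncn[nH:6]1`

A: The part that moves is the bond C3-N1 in this molecule: `n1(c(=[O:8])c(c(cc1)C(F)(F)F)Oc1cc(Cl)cc(C#N)c1)[CH2:5][C:3](=[O:4])[NH:1][c:2]1ncn[nH:6]1`. C3 carries O4 and the methylene C5, while N1 carries H1 and the triazole ring through C2. Further along the methylene arm sits the pyridone ring with its carbonyl oxygen O8, and H6 sits on the ring nitrogen bonded to C2. What happens here is a rotation about the carbon-nitrogen bond in an N-aryl amide.

B: A blind forecast stands beside the calculation. OrbMol v2 (a neural network potential) yielded both energies and geometries. The forecast saw a note on the starting form, the drawing and the kind of step, and no number.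

A: The forecaster began with the axis, reasoning that turning it broke the overlap between the N1 lone pair and the carbonyl, and that the electron-poor triazole ring already competed for that pair, which pointed to a barrier somewhat below that of a simple alkyl amide. In the starting form the forecaster saw the ring on the oxygen side, with H6 able to point straight at O4 and close a hydrogen-bonded ring. That contact was lost on the way up, and the forecaster raised the estimate for it. In the form reached, the ring sat beside C5 and H1 beside O4, an arrangement the forecaster charged for crowding and a poorer dipole alignment, with the lost contact to O4 added on top. The forecaster still allowed that the flexible methylene arm might let H6 or a ring nitrogen find O8 and win part of this back. At the transition state the forecaster pictured N1 pyramidalised, its overlap with the carbonyl gone, and the axis stretched.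

B: Now the energies. Numbers mean gas-phase electronic energy, measured from the starting minimum. The step crosses a 16.1 kcal/mol barrier. A single initial conformer underlies the barrier. For the barrier the forecast stood at 17.0 kcal/mol, 0.9 kcal/mol too high. The step ends 3.6 kcal/mol above its start. That leaves a return barrier of 12.5 kcal/mol. The guess for the end minus the start, 6.0 kcal/mol, was 2.4 kcal/mol too high. OrbMol v2 approximates ωB97M-V/def2-TZVPD.

A: What sits beside O4 along the way?

B: The side of O4 is held by C2 in the form it leaves and by H1 in the form it reaches. The torsion angle O4-C3-N1-H1 goes from about -175° in the form it leaves to 59° at the saddle point and to about 5° in the form it reaches. The torsion angle O4-C3-N1-C2 passes from about 0° in the form it leaves to -63° at the saddle point and to about -165° in the form it reaches. At the saddle point C2 and H1 straddle the carbonyl plane and lean toward O4.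

A: And the axis itself, with the atoms around it?

B: C3-N1 measures 1.44 Å in the transition state, against 1.35 Å in the form it leaves and 1.36 Å in the form it reaches. The guess of 1.44 Å for the axis at the saddle point met the computed value. The total of the bond angles around N1 reads about 330° in the transition state, against 360° in the form it leaves and 360° in the form it reaches. C3-O4 comes to 1.20 Å in the transition structure, against 1.21 Å in the form it leaves and 1.21 Å in the form it reaches. C3-C5 keeps the value 1.53 Å from start to end.

A: What becomes of the ring hydrogen H6 and the pyridone oxygen O8?

B: At the saddle point the contact H6···O8 comes to 1.9 Å; it is 4.7 Å in the form it leaves and 1.9 Å in the form it reaches. A turn about N1-C2 comes with the motion. One last note on the path. Just one of the two paths over the top was calculated.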